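`C[C:9]1=[C:11](Br)[C@@H:5]2[O:10][C:7](=O)[C@@:1]1(Cl)[CH:4]=[CH:6]2>>O=[C:7]=[O:10].C[c:9]1[c:1](Cl)[cH:4][cH:6][cH:5][c:11]1Br`

`C[C:9]1=[C:11](Br)[C@@H:5]2[O:10][C:7](=O)[C@@:1]1(C(F)(F)F)[CH:4]=[CH:6]2>>O=[C:7]=[O:10].C[c:9]1[c:1](C(F)(F)F)[cH:4][cH:6][cH:5][c:11]1Br`

The two reactions shown share their class: either one, taken from left to right as drawn, is a retro-Diels-Alder loss of carbon dioxide from the bicyclic adduct of a 2-pyrone and an alkyne.

The chloro member and the trifluoromethyl member start alike: on the left-hand side stands one bicyclic molecule, a six-membered carbon ring of C1, C4, C6, C5, C11 and C9, bridged between C1 and C5 by C7 and O10. The ring has double bonds at C4-C6 and C9-C11, a methyl group on C9 and a bromine atom on C11, and C7 carries a carbonyl oxygen. On the right-hand side stand two molecules: carbon dioxide, built from C7, O10 and that carbonyl oxygen, and a substituted benzene. Two bonds break, C1-C7 and C5-O10, and the bridge is gone. No new pair of atoms is joined. O10-C7 rises to a double bond in carbon dioxide. C1-C4, C1-C9, C6-C5 and C5-C11, drawn single on the left, gain double-bond character in the benzene ring, where C4-C6 and C9-C11 are ring bonds too. The one group changed is the one on C1: a chlorine atom in the chloro member, a trifluoromethyl group in the trifluoromethyl member. On the left it sits directly on C1, an atom whose bond to C7 breaks. On the right it is still on C1, now a ring carbon of the benzene, next to C9 and three bonds from C5 either way round the ring.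

What is compared throughout is the reaction energy at B3LYP-D3(BJ)/def2-SVP in the gas phase; right-hand side less left-hand side, taken between the separate, relaxed molecules of the two sides: that is either member's reaction energy; neither kind of energy has structures of its own: structures and harmonic frequencies are those of B3LYP-D3(BJ)/def2-SVP; a difference of 1.0 kcal/mol or less is too close to call; above that, the lower reaction energy is the more negative or less positive one; in the free energies the temperature is 298.15 K and each molecule is an ideal gas at 1 atm; where one molecule becomes two, vibration is traded for the free motion of a further molecule, and the entropy so gained puts the reaction energy in free energy below the electronic one.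

Taken in electronic energy, the reaction energy is -49.9 kcal/mol in the chloro member's case and -47.4 kcal/mol in the trifluoromethyl member's: a difference of 2.5 kcal/mol, and the chloro member lies lower.

The chloro member's reaction energy in free energy amounts to -63.5 kcal/mol, the trifluoromethyl member's to -61.4 kcal/mol: a difference of 2.1 kcal/mol, and the chloro member lies lower.

On paper, the trifluoromethyl member's reaction forwards and the chloro member's backwards add up to an exchange, whose energy is the trifluoromethyl member's reaction energy less the chloro member's.

Between electronic energy and free energy the shifts in reaction energy are -13.6 kcal/mol for the chloro member, -14.0 kcal/mol for the trifluoromethyl member; the difference reads +2.5 kcal/mol in electronic energy and +2.1 kcal/mol in free energy and so changes by 0.4 kcal/mol.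

For this class the count runs over 326 pairs, which draw on 245 reactions: 0.4 kcal/mol is the median size of a difference's change, 13.4 kcal/mol that of a reaction energy's shift; in eight pairs out of ten the change is 0.8 kcal/mol or less; for the 247 pairs that can be ranked in electronic energy, the ranking in free energy is the same in 213, reversed in none and too close to call in 34; that count includes this pair.

In the case of one more pair from this class, the difference in free energy can be put equal to the one in electronic energy, a rule that is off by 0.8 kcal/mol or less eight times out of ten; the lower member stays the lower in 213 of 247 pairs that can be ranked; single reaction energies are shifted at least twice as much, 13.4 kcal/mol against 0.4 kcal/mol in the median; the counts compare one setting with the other and give no verdict on the harmonic treatment.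

For this pair the rule is off by 0.4 kcal/mol, a miss within the 0.8 kcal/mol that covers eight pairs in ten; in electronic energy as in free energy, the lower reaction energy belongs to the chloro member.

How often such an estimate holds was counted on some computed cases of the class; for further cases it may hold less often.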